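A: The bonds to account for carry their labels in this step: `C[C:1]([CH3:9])([O:5][C:6](=[O:4])N(c1ncc(-c2ccccc2)c2c(C)nc(CC)n21)c1cc[nH]n1)C>>n12c(CC)nc(c2c(-c2ccccc2)cnc1N([C:6]([OH:4])=[O:5])c1cc[nH]n1)C.[C:1](=[CH2:9])(C)C`. O4-H9 forms, while O5-C1 and C9-H9 break.

B: And the bonds around them?

A: C6-O4 becomes a single bond, C6-O5 becomes double, and C1-C9 becomes a double bond. As drawn, the step is a loss of isobutene from a tert-butyl carbamate.

B: Then read me the atoms. What sits on each reacting centre?

A: In the reactant, C6 is the carbonyl carbon. It bears O4, O5 and a nitrogen that carries two ring systems. O5 links C6 to C1. C1 bears two methyl groups besides C9, and C9 is a third methyl carbon, with H9 as one of its hydrogens.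

B: So the atoms form a chain: O4 to C6, C6 to O5, O5 to C1, C1 to C9, C9 to H9. H9 and O4 stand at the two ends of that chain. In the products, the former H9 sits on O4, and C1 and C9 belong to the separate alkene.

A: Yes. The open questions concern the saddle point. How far is O5 from C1 there? Is H9 closer to C9 or to O4?

B: Begin with the reactant, for comparison.

A: The optimised reactant has O5-C1 at 1.47 Å at the reactant end and C9-H9 at 1.09 Å at the path's reactant end. The transition state shows lengths of 1.40 Å for O4-H9 and 2.23 Å for O5-C1 and 1.26 Å for C9-H9. In the product, the calculation yields O4-H9 of length 0.98 Å at the path's product end.

B: Lengths alone leave me asking how much bonding each pair shares. What do the bond orders say?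

A: Wiberg bond orders are those of GFN2-xTB. The three bonds that form or break carry O4-H9 with a bond order of 0.28 in the transition state, O5-C1 with a bond order of 0.17 and C9-H9 with a bond order of 0.54.

B: And the three bonds of the chain that are neither made nor lost?

A: The same structure has C6-O4 with a bond order of 1.35, C6-O5 with a bond order of 1.45 and C1-C9 with a bond order of 1.37.

B: How large is the barrier, then, and how do the two sides compare in energy?

A: The source of both geometries and energies is the neural network potential OrbMol v2. The potential imitates ωB97M-V/def2-TZVPD. A small network trained on similar steps at the potential's target DFT level corrected the electronic energies. The scale is gas-phase electronic energy, from the minimum on the reactant side. For this step the calculation yields a barrier that comes to 41.3 kcal/mol. The path was traced from a single starting conformer.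

B: And the two sides?

A: Computed, they stand apart by an energy of reaction of 13.6 kcal/mol between the path's two minima, the products lying together as one complex. Zero-point energy is missing from the electronic energies, while a hydrogen moves in this step.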